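Question: for the cycloaddition `CS(=O)(=O)[C:6]([CH:3]=[CH2:4])=[CH2:9].O=[N+]([O-])[CH:2]=[CH2:5]>>CS(=O)(=O)[C:6]1=[CH:3][CH2:4][CH2:5][C@@H:2]([N+](=O)[O-])[CH2:9]1`, describe the step from its structures and state how high its barrier comes out at each of the levels applied to it.

At the saddle point the reacting atoms C4, C3, C6, C9, C2 and C5 form a ring of six, and the arrangement is exo. Four of these atoms belong to the diene `CS(=O)(=O)[C:6]([CH:3]=[CH2:4])=[CH2:9]`, where C6 carries the methylsulfonyl group and C4 and C9 are the two methylene ends. The other two belong to `O=[N+]([O-])[CH:2]=[CH2:5]`, where C2 carries the nitro group and C5 is a methylene end. Two bonds form: C4-C5 forms between the two unsubstituted ends, and C9-C2 forms between the methylene end next to the sulfonyl-bearing carbon and the nitro-bearing carbon. Inside the diene, C4-C3 drops to a single bond, C6-C9 drops to a single bond, and C3-C6 rises to a double bond. In the other partner, C5-C2 drops to a single bond. The product `CS(=O)(=O)[C:6]1=[CH:3][CH2:4][CH2:5][C@@H:2]([N+](=O)[O-])[CH2:9]1` is a cyclohexene whose double bond carries the sulfonyl group and in which the nitro-bearing carbon C2 is a stereocentre.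

The drawn structures tell which bonds change; they are silent on the energies. How high is the barrier, and how much energy does the ring closure set free? How does the answer depend on the level named with it? Only a calculation can tell, and a convention comes before the numbers: the level is B3LYP-D3(BJ)/def2-SVP in the gas phase and the energies are given in electronic energy, unless something else is named; a barrier is counted from the separated molecules. The saddle point and the minima on both sides were optimised at that level, and every other level is a single point on those geometries.

For the geometry's own level the calculation finds a barrier of 6.5 kcal/mol in electronic energy above the separated molecules at B3LYP-D3(BJ)/def2-SVP in the gas phase. The product side comes with a -55.0 kcal/mol reaction energy in electronic energy between the separate, relaxed molecules of the two sides at B3LYP-D3(BJ)/def2-SVP in the gas phase.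

Next, the same functional and dispersion term with the triple-zeta basis set. Here the result is a barrier of 9.8 kcal/mol in electronic energy above the separated molecules at B3LYP-D3(BJ)/def2-TZVP//B3LYP-D3(BJ)/def2-SVP in the gas phase, along with a -46.9 kcal/mol reaction energy in electronic energy between the separate, relaxed molecules of the two sides at B3LYP-D3(BJ)/def2-TZVP//B3LYP-D3(BJ)/def2-SVP in the gas phase. As for the shift, set against B3LYP-D3(BJ)/def2-SVP, B3LYP-D3(BJ)/def2-TZVP//B3LYP-D3(BJ)/def2-SVP raises the barrier, counted from the separated molecules, by 3.3 kcal/mol, both in electronic energy in the gas phase.

Then the level that has no dispersion term in its name. The single points yield a barrier of 14.4 kcal/mol in electronic energy above the separated molecules at B3LYP/6-31G(d)//B3LYP-D3(BJ)/def2-SVP in the gas phase. Its reaction energy is a -46.9 kcal/mol reaction energy in electronic energy between the separate, relaxed molecules of the two sides at B3LYP/6-31G(d)//B3LYP-D3(BJ)/def2-SVP in the gas phase. In comparison, set against B3LYP-D3(BJ)/def2-SVP, B3LYP/6-31G(d)//B3LYP-D3(BJ)/def2-SVP raises the barrier, counted from the separated molecules, by 7.9 kcal/mol, both in electronic energy in the gas phase.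

Two levels remain, which share a second functional. One of them leads to a barrier of 12.5 kcal/mol in electronic energy above the separated molecules at ωB97X-D/6-311+G(d,p)//B3LYP-D3(BJ)/def2-SVP in the gas phase and a -57.3 kcal/mol reaction energy in electronic energy between the separate, relaxed molecules of the two sides at ωB97X-D/6-311+G(d,p)//B3LYP-D3(BJ)/def2-SVP in the gas phase. For this level, set against B3LYP-D3(BJ)/def2-SVP, ωB97X-D/6-311+G(d,p)//B3LYP-D3(BJ)/def2-SVP raises the barrier, counted from the separated molecules, by 5.9 kcal/mol, both in electronic energy in the gas phase. The other one has a barrier of 13.8 kcal/mol in electronic energy above the separated molecules at ωB97X-D/def2-TZVP//B3LYP-D3(BJ)/def2-SVP in the gas phase and a -55.0 kcal/mol reaction energy in electronic energy between the separate, relaxed molecules of the two sides at ωB97X-D/def2-TZVP//B3LYP-D3(BJ)/def2-SVP in the gas phase. Finally, set against B3LYP-D3(BJ)/def2-SVP, ωB97X-D/def2-TZVP//B3LYP-D3(BJ)/def2-SVP raises the barrier, counted from the separated molecules, by 7.3 kcal/mol, both in electronic energy in the gas phase.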